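Which groups sit at the reacting atoms of this step? The reaction as drawn is `C=N[C:9](=[CH2:1])[C:2](C)(N)[OH:4]>>C=N[C:9]1([OH:4])[CH2:1][C:2]1(C)N`.

The class of this step gathers steps that start from one molecule, drawn from a public data set and recomputed alike, in each of which, as here, a carbon-carbon bond forms, a carbon-oxygen bond forms, a carbon-oxygen bond breaks and a carbon-carbon double bond becomes a single bond. For the class it counts which bonds change and which of them share an atom, nothing else in the molecule; no member has more than 10 non-hydrogen atoms.

What does the reactant carry at these atoms? It is an open chain with no ring. C9 and C1 are the two ends of a carbon-carbon double bond, and C1 is a terminal methylene carbon with two hydrogens. C9 bears a nitrogen, and that nitrogen is joined by a double bond to a methylene carbon of its own. C2 stands next to C9 and carries a methyl group, an amino group and the hydroxyl group whose oxygen is O4.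

Which bonds change? Two bonds form and one breaks. C2-C1 forms, joining the methylene end to the carbon that bears the hydroxyl group in the reactant. C2-O4 breaks and C9-O4 forms, which passes the hydroxyl group from C2 to C9. C9-C1 drops to a single bond. At the saddle point the reacting atoms C1, C2, C9 and O4 form a ring of four atoms.

What is new in the product? It holds a three-membered carbon ring of C1, C2 and C9. C9 now bears the hydroxyl group beside its nitrogen, C2 bears the methyl and amino groups, and C1 is the methylene carbon of the ring.

The geometries come from B3LYP-D3(BJ)/def2-SVP; the barriers, electronic energies in the gas phase, count from the minimum at the reactant end of the path.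

This step's barrier is 58.3 kcal/mol at B3LYP-D3(BJ)/def2-SVP and 60.9 kcal/mol at ωB97M-V/def2-TZVP: it moves by +2.6 kcal/mol. Its class, 125 steps computed alike, has a median of +0.1 kcal/mol for that change, with eight of ten from -1.9 kcal/mol to +3.1 kcal/mol: this step lies inside that span. In the median the class hardly moves, by +0.1 kcal/mol: what matters is the allowance; the barrier at ωB97M-V/def2-TZVP of a next step computed alike is estimated by its barrier at B3LYP-D3(BJ)/def2-SVP with the class's median added, give or take 3.0 kcal/mol: eight of ten or more of the counted steps lay inside. With nothing added this step's barriers at B3LYP-D3(BJ)/def2-SVP and at ωB97M-V/def2-TZVP lie 2.6 kcal/mol apart; adding the median gives 58.4 kcal/mol and leaves 2.5 kcal/mol: within the allowance. This step belongs to the 125 steps counted.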